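The forecaster pictured a closed loop of reacting atoms on seeing the two molecules. It reasoned that a hydrogen and a hydroxyl group would pass from one molecule to the other in a single cyclic motion.

Which atoms make up that loop? The drawn reaction is `C[N:8]=[O:9].O[CH:6]([OH:1])[CH3:3]>>O[CH:6]=[CH2:3].C[N:8]([OH:9])[OH:1]`, and partner A is `C[N:8]=[O:9]`, which bears N8 and O9, and partner B is `[CH3:3][CH:6](O)[OH:1]`, which bears O1, C3, H3 and C6. The ring of six atoms runs through H3, C3, C6, O1, N8 and O9. C3-H3 breaks and H3-O9 forms. C6-O1 breaks and O1-N8 forms. The products as drawn are `C=CO` and `CN(O)O`.

How high would the climb be? The forecaster reasoned that the bonds spent would outweigh the bonds received, and it thought that this would add to the barrier. It held that the remaining hydroxyl group on C6 would help the new double bond, yet it expected no special electronic help beyond that. The forecaster judged that a transfer with a hydroxyl group as the leaving fragment should demand a large activation.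

How would the saddle point look? The forecaster expected the hydrogen to be roughly midway in flight, with C3-H3 stretched accordingly. It reasoned that C6-O1 would have to lengthen considerably while the new bond to nitrogen took shape. The forecaster concluded that the transition state would be central.

What does the geometry of the calculation show? At the start of the path the calculation gives C3-H3 at 1.10 Å at the reactant end of the path and C6-O1 at 1.41 Å. The saddle point shows O1-N8 at 1.81 Å and H3-O9 at 1.31 Å and C3-H3 at 1.30 Å and C6-O1 at 2.15 Å at the transition state.

How far have the bonds changed there? A word on the measures is needed: charges are IAO charges and bond orders are Wiberg bond orders in the IAO basis, at B3LYP-D3(BJ)/def2-SVP. On these measures C3-H3 has covered 47% of the way to its product bond order at the transition state, and C6-O1 has covered 72% of the way to its product bond order. For the two new bonds, O1-N8 has covered 57% of the way to its product bond order, and H3-O9 has covered 42% of the way to its product bond order. Over the whole ring, the four forming and breaking bonds have made 54% of their change in bond order on average. As for the course of the path, the path runs in one stage.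

How high is the barrier? The convention comes in here: unless something else is named, an energy here is an electronic energy at ωB97M-V/def2-TZVP on geometries from B3LYP-D3(BJ)/def2-SVP in the gas phase, and a barrier is counted from the complex of the two partners. The calculation gives a barrier of 75.0 kcal/mol in electronic energy above the complex of the two partners at ωB97M-V/def2-TZVP//B3LYP-D3(BJ)/def2-SVP in the gas phase. For the whole step it gives a reaction energy of 24.3 kcal/mol in electronic energy between the minima at the two ends of the path at ωB97M-V/def2-TZVP//B3LYP-D3(BJ)/def2-SVP in the gas phase.

Where is the energy spent? Split between the two molecules, the 7.2 kcal/mol of electronic energy to distort partner A, the 74.1 kcal/mol of electronic energy to distort partner B and the electronic interaction energy of -19.8 kcal/mol between them add up to the barrier of 61.5 kcal/mol in electronic energy above the separated molecules at B3LYP-D3(BJ)/def2-SVP in the gas phase.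

What became of the guesses? On the height of the climb, the blind forecast of 43.0 kcal/mol for the barrier in electronic energy above the complex of the two partners at ωB97M-V/def2-TZVP//B3LYP-D3(BJ)/def2-SVP in the gas phase came out 32.0 kcal/mol too low. On the bond to hydrogen, the blind forecast of 1.35 Å for C3-H3 at the transition state came out 0.05 Å too long, which counts as a hit. On the bond from carbon to the departing oxygen, the forecast of 1.95 Å for C6-O1 came out 0.20 Å too short. On the place of the saddle point along the path, the blind forecast that the transition state would be central holds: this is a central transition state.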